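How do I read this step, and how high is its barrier?

Start with the groups at the reacting atoms, as drawn in `[H]/[N:3]=[C:9](/[O:2]C)[CH:1]=[CH2:4]>>C[O:2][CH2:4][CH:1]=[C:9]=[NH:3]`. A carbon-oxygen bond forms, a carbon-oxygen bond breaks, a carbon-carbon single bond becomes a double bond and a carbon-carbon double bond becomes a single bond: this pattern the step shares with the other members of its class, steps that start from one molecule, all from two public data sets, all recomputed alike. In the steps of one class the same bonds change and the same ones share an atom; the members have at most 10 non-hydrogen atoms.

The reactant is an imidate. C9 carries three groups: a double bond to N3, which bears one hydrogen; a single bond to O2, which bears a methyl group; and a single bond to C1. C1 bears one hydrogen and belongs to a vinyl group, and the double bond of that group runs from C1 to the methylene end, C4. The methoxy oxygen O2 therefore stands on C9, and C4 lies two bonds away from C9 along the carbon chain.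

In this step the methoxy group passes from C9 to C4. The O2-C9 bond breaks and the C4-O2 bond forms. C4-C1 drops to a single bond, and C1-C9 rises to a double bond. The product is a ketenimine: C9 now has double bonds to both C1 and N3, and C4 is a methylene carbon bearing the methoxy group. At the saddle point, O2, C9, C1 and C4 form a ring of four atoms, and N3 lies outside it.

On geometries from B3LYP-D3(BJ)/def2-SVP throughout: electronic energies in the gas phase, with barriers from the minimum at the reactant end of the path. This step's barrier is 76.2 kcal/mol at M06-2X/def2-TZVP and 73.9 kcal/mol at ωB97M-V/def2-TZVP: it moves by -2.3 kcal/mol. Of its class 302 steps are computed alike: for them that move has a median of -3.6 kcal/mol, and eight of ten lie between -4.7 kcal/mol and -2.9 kcal/mol: this step lies over the upper end of that span. What carries over to a next step computed alike is the barrier at M06-2X/def2-TZVP plus the class's median, with an allowance of 1.1 kcal/mol, as an estimate of the barrier at ωB97M-V/def2-TZVP: the sum lay that near in eight of ten or more of the steps counted. With nothing added this step's barriers at M06-2X/def2-TZVP and at ωB97M-V/def2-TZVP lie 2.3 kcal/mol apart; with the median added the sum reads 72.6 kcal/mol and misses by 1.3 kcal/mol: outside the allowance. This step is one of the 302 steps counted.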